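`CSc1[c:4](nc(nc1N1CCN(CC1)C)N(C)C)[Cl:7].n1ccc[n-:8]1`

A: Two bonds are at stake, C4-N8 and C4-Cl7, in this step: `CSc1[c:4](nc(nc1N1CCN(CC1)C)N(C)C)[Cl:7].n1ccc[n-:8]1>>C1CN(c2c([c:4](-[n:8]3cccn3)nc(N(C)C)n2)SC)CCN1C.[Cl-:7]`. C4-N8 forms and C4-Cl7 breaks.

B: What sits on and around the reacting atoms?

A: The substrate has a six-membered ring with two ring nitrogens. C4 carries the chlorine, and its ring neighbours are a nitrogen and the carbon bearing the methylthio group. A methylpiperazinyl group and a dimethylamino group stand elsewhere on that ring. The pyrazolide is a five-membered ring with two adjacent nitrogens. Its formal negative charge is drawn on N8.

B: And the class of the step?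

A: What happens here is an attack of an anionic nucleophile at a halogen-bearing aromatic carbon.

B: Then the geometry. How far apart are the atoms of each bond at the saddle point, and has C4-Cl7 stretched there?

A: The substrate shows C4-Cl7 of length 1.75 Å at the start of the path. The saddle point shows 1.99 Å for C4-N8 and 1.79 Å for C4-Cl7 in the transition structure.

B: Which of the two bonds has changed further, judged by bond order?

A: Here GFN2-xTB supplied charges and Wiberg bond orders. The transition state has C4-N8 with a bond order of 0.38 at the transition state and C4-Cl7 with a bond order of 0.89.

B: Which partner gives electrons?

A: The pyrazolide has given up charge at the saddle point, and the substrate has taken up charge at the saddle point.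

B: How large is the barrier?

A: For the energies, the zero is the two partners' complex, with gas-phase electronic energy, save where noted. A neural network potential named OrbMol v2 produced both geometries and energies. The step has a barrier that comes to 11.2 kcal/mol. The barrier rests on one initial conformer.

B: And what does the product side look like?

A: The product has a C4-N8 length of 1.42 Å at the path's product end. For the whole step the computation returns a reaction energy of -32.3 kcal/mol between the path's two minima, the products staying together as one complex. The potential approximates ωB97M-V in def2-TZVPD. To agree with DFT on like steps, the energy of the saddle point was lowered by three tenths of a kcal/mol.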